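`CCOC(=O)[C:6]1=[C:2](C)[CH2:7][O:9][C:1](=O)[CH2:5]1>>CCOC(=O)[C:6]([C:2](C)=[CH2:7])=[CH2:5].O=[C:1]=[O:9]`

`CC(=O)O[C:6]1=[C:2](C)[CH2:7][O:9][C:1](=O)[CH2:5]1>>CC(=O)O[C:6]([C:2](C)=[CH2:7])=[CH2:5].O=[C:1]=[O:9]`

Taken from left to right as drawn, the one reaction is a retro-hetero-Diels-Alder loss of carbon dioxide from a 3,6-dihydro-2-pyranone to a diene and so is the other.

Same in both reactions: the left-hand side is one molecule with a six-membered ring, running C1, C5, C6, C2, C7, O9 and back to C1, with a carbonyl oxygen on C1, a methyl on C2 and a double bond between C6 and C2. The right-hand side is two molecules and has no ring: carbon dioxide, made up of C1, O9 and that carbonyl oxygen, and an open-chain diene built on C5, C6, C2 and C7.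

Bond changes, the same for both members: C5-C1 breaks and C7-O9 breaks. C5-C6 rises to a double bond, C2-C7 rises to a double bond, and O9-C1 rises to a double bond. C6-C2 drops to a single bond.

The one changed group stands on C6. The ethoxycarbonyl member has an ethoxycarbonyl group there, bound through its carbonyl carbon; the acetoxy member has an acetoxy group, bound through its ester oxygen. C6 is itself an atom whose bonds change, so on each side the group sits directly on such an atom: on the left-hand side on a ring carbon, on the right-hand side on an inner carbon of the diene. Carbon dioxide carries no part of it.

A difference of 1.0 kcal/mol or less is too close to call; above that, the lower reaction energy is the more negative or less positive one; reactants and products keep the structures optimised at B3LYP-D3(BJ)/def2-SVP, where their harmonic frequencies are computed as well; right-hand side less left-hand side, taken between the separate, relaxed molecules of the two sides: that is either member's reaction energy; neither the level nor the medium changes: each number is a reaction energy at B3LYP-D3(BJ)/def2-SVP in the gas phase; in the zero-point-corrected energy each molecule's electronic energy is raised by the zero-point energy of its harmonic vibrations.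

In electronic energy the reaction energy of the ethoxycarbonyl member is 6.9 kcal/mol and that of the acetoxy member 4.3 kcal/mol: a difference of 2.6 kcal/mol, and the acetoxy member lies lower.

For the reaction energy in the zero-point-corrected energy the calculation returns 3.7 kcal/mol for the ethoxycarbonyl member and 0.8 kcal/mol for the acetoxy member; the two differ by 2.9 kcal/mol, with the acetoxy member the lower.

The difference, the acetoxy member's reaction energy less the ethoxycarbonyl member's, is itself a reaction energy: that of a formal exchange, the acetoxy member's reaction run forwards and the ethoxycarbonyl member's run backwards.

On going from electronic energy to the zero-point-corrected energy the reaction energy of the ethoxycarbonyl member shifts by -3.2 kcal/mol, the one of the acetoxy member by -3.5 kcal/mol; with its sign, the difference is -2.6 kcal/mol before and -2.9 kcal/mol after the change, 0.3 kcal/mol apart.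

Within the class (300 counted pairs from 247 reactions), signs aside, the median is 3.7 kcal/mol for a reaction energy's shift and 0.1 kcal/mol for a difference's change, and 0.3 kcal/mol bounds the change in eight pairs out of ten; a lower member can be named in electronic energy in 215 pairs: in the zero-point-corrected energy the same member is lower in 206, the other in none, and the call is too close in 9; this pair was itself counted.

Looking ahead to the next pair of this class, take the difference as it stands in electronic energy and use that value in the zero-point-corrected energy: eight pairs out of ten stay within 0.3 kcal/mol; the lower member stays the lower in 206 of 215 pairs that can be ranked; for a single reaction energy the median shift is 3.7 kcal/mol, two times the difference's 0.1 kcal/mol or more; agreement between the two settings is counted; the accuracy of the harmonic treatment is a separate matter.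

The rule, applied to this pair, misses by 0.3 kcal/mol, within the 0.3 kcal/mol allowed; in electronic energy as in the zero-point-corrected energy, the lower reaction energy belongs to the acetoxy member.

How often such an estimate holds was counted on some computed cases of the class; for further cases it may hold less often.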